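Bonds to sort out, read off `[H]/N=[CH:6]/C.C[C:7](N)=[O:3]>>[H]/N=[C:6](/C)[C:7](C)(N)[OH:3]`: C7-C6 and O3-H6 form, C6-H6 breaks. The steps classed with this one are steps that start from two molecules, taken from a public data set and computed anew; they share one pattern of bonds with it: a carbon-carbon bond forms, a hydrogen-oxygen bond forms, a carbon-hydrogen bond breaks and a carbon-oxygen double bond becomes a single bond. Membership goes by the changing bonds and by which of them share an atom, not by what else the molecules bear; the largest member has 10 non-hydrogen atoms.

One molecule here is ethanimine, `[H]/N=[CH:6]/C`, a two-carbon imine. C6 is its imine carbon: it is double-bonded to a nitrogen that carries one hydrogen, and it bears a methyl group and H6. The other molecule is acetamide, `C[C:7](N)=[O:3]`. Its carbonyl carbon C7 bears a methyl group and an amino group whose nitrogen carries two hydrogens, and O3 is double-bonded to C7 with nothing else attached. The two molecules are joined through C6 and C7, and in the same step H6 passes from C6 to O3. C7-O3 drops to a single bond. At the saddle point the reacting atoms C6, C7, O3 and H6 form a ring of four atoms. The product is `[H]/N=[C:6](/C)[C:7](C)(N)[OH:3]`. Its new carbon-carbon bond is C7-C6, and C6 bears C7 in place of H6. C7 carries four single bonds, to its methyl group, its amino group, C6 and O3, and O3 bears the former H6 as a hydroxyl group.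

The two barriers are taken from the separated molecules; one level serves throughout, B3LYP-D3(BJ)/def2-SVP, for geometries and harmonic frequencies too; free energies are for ideal gases at 1 atm each, 298.15 K; in this class two molecules meet at the saddle point. A free energy of activation holds more than the electronic barrier: the changes in zero-point energy and thermal enthalpy, and the entropy change times minus the temperature. For this step the calculation gives 70.1 kcal/mol in electronic energy and 80.0 kcal/mol in free energy: its correction is +9.9 kcal/mol. +12.3 kcal/mol is the entropy term by itself: where two molecules moved and turned freely, one unit does so at the saddle point, and the rest has become vibration. Counted over 86 of the class's steps, the correction has a median of +9.3 kcal/mol; the middle four fifths reach from +7.4 kcal/mol to +10.7 kcal/mol; the step told here lies inside that range. For a further step of the class: its electronic barrier plus 9.3 kcal/mol, margin 1.9 kcal/mol: enough in at least four of five counted steps. 70.1 kcal/mol plus 9.3 kcal/mol makes 79.4 kcal/mol; computed: 80.0 kcal/mol; the gap, 0.6 kcal/mol, lies inside the margin.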